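In `C[Si](C)(C)C[C:7]([S:2][CH2:9][CH:8]=[CH2:5])=[CH2:3]` the sulfur S2 carries two unsaturated arms. One arm is a vinyl unit: S2 is bonded to C7, C7 is doubly bonded to the terminal methylene C3, and C7 also bears a methylene group that holds a trimethylsilyl group. The other arm is an allyl group: S2 is bonded to the methylene C9, which is followed by C8 and the terminal methylene C5. Counted along the chain, C3, C7, S2, C9, C8 and C5 stand in a row, with a double bond at each end and the sulfur in the middle. The product `C[Si](C)(C)C[C:7](=[S:2])[CH2:3][CH2:5][CH:8]=[CH2:9]` has the same atoms joined differently. C3-C5 forms, S2-C9 breaks. C7-S2 rises to a double bond and C9-C8 rises to a double bond, while C3-C7 drops to a single bond and C8-C5 drops to a single bond. The silyl-bearing methylene stays on C7 and takes no part in the bond changes; it ends next to the new thiocarbonyl group. At the saddle point the reacting atoms form a ring of six atoms in a chair shape. The saddle point and the minima on both sides were optimised at B3LYP-D3(BJ)/def2-SVP in the gas phase; all other levels are single points on those geometries.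

How high is the barrier of this step at the level of the geometries, and what do the other levels give for it? As to the convention, unless something else is named, an energy here is an electronic energy at B3LYP-D3(BJ)/def2-SVP in the gas phase, and a barrier is counted from the reactant at its lowest located minimum. For the rearrangement the calculation finds a barrier of 19.4 kcal/mol in electronic energy above the reactant at its lowest located minimum at B3LYP-D3(BJ)/def2-SVP in the gas phase. With the other basis set the result is a barrier of 17.8 kcal/mol in electronic energy above the reactant at its lowest located minimum at B3LYP-D3(BJ)/6-31G(d)//B3LYP-D3(BJ)/def2-SVP in the gas phase. Next come a barrier of 22.6 kcal/mol in electronic energy above the reactant at its lowest located minimum at M06-2X/6-311+G(d,p)//B3LYP-D3(BJ)/def2-SVP in the gas phase and a barrier of 23.7 kcal/mol in electronic energy above the reactant at its lowest located minimum at M06-2X/def2-TZVP//B3LYP-D3(BJ)/def2-SVP in the gas phase. The last pair of levels yields a barrier of 24.9 kcal/mol in electronic energy above the reactant at its lowest located minimum at ωB97X-D/def2-SVP//B3LYP-D3(BJ)/def2-SVP in the gas phase and a barrier of 26.0 kcal/mol in electronic energy above the reactant at its lowest located minimum at ωB97X-D/def2-TZVP//B3LYP-D3(BJ)/def2-SVP in the gas phase.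

What does the exchange of a carbon-carbon double bond for a carbon-sulfur double bond return in energy? The optimised minima give a -9.2 kcal/mol reaction energy in electronic energy between the separate, relaxed molecules of the two sides at B3LYP-D3(BJ)/def2-SVP in the gas phase, and the single points give a -10.2 kcal/mol reaction energy in electronic energy between the separate, relaxed molecules of the two sides at B3LYP-D3(BJ)/6-31G(d)//B3LYP-D3(BJ)/def2-SVP in the gas phase. The next two levels have a -8.0 kcal/mol reaction energy in electronic energy between the separate, relaxed molecules of the two sides at M06-2X/6-311+G(d,p)//B3LYP-D3(BJ)/def2-SVP in the gas phase and a -6.6 kcal/mol reaction energy in electronic energy between the separate, relaxed molecules of the two sides at M06-2X/def2-TZVP//B3LYP-D3(BJ)/def2-SVP in the gas phase. The remaining values are a -10.5 kcal/mol reaction energy in electronic energy between the separate, relaxed molecules of the two sides at ωB97X-D/def2-SVP//B3LYP-D3(BJ)/def2-SVP in the gas phase and a -7.8 kcal/mol reaction energy in electronic energy between the separate, relaxed molecules of the two sides at ωB97X-D/def2-TZVP//B3LYP-D3(BJ)/def2-SVP in the gas phase.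

There remain the shifts of the barrier against the level of the geometries, in the same order. In electronic energy in the gas phase, the change from B3LYP-D3(BJ)/def2-SVP to B3LYP-D3(BJ)/6-31G(d)//B3LYP-D3(BJ)/def2-SVP lowers the barrier, counted from the reactant at its lowest located minimum, by 1.6 kcal/mol. In electronic energy in the gas phase, the change from B3LYP-D3(BJ)/def2-SVP to M06-2X/6-311+G(d,p)//B3LYP-D3(BJ)/def2-SVP raises the barrier, counted from the reactant at its lowest located minimum, by 3.2 kcal/mol. In electronic energy in the gas phase, the change from B3LYP-D3(BJ)/def2-SVP to M06-2X/def2-TZVP//B3LYP-D3(BJ)/def2-SVP raises the barrier, counted from the reactant at its lowest located minimum, by 4.3 kcal/mol. In electronic energy in the gas phase, the change from B3LYP-D3(BJ)/def2-SVP to ωB97X-D/def2-SVP//B3LYP-D3(BJ)/def2-SVP raises the barrier, counted from the reactant at its lowest located minimum, by 5.4 kcal/mol. In electronic energy in the gas phase, the change from B3LYP-D3(BJ)/def2-SVP to ωB97X-D/def2-TZVP//B3LYP-D3(BJ)/def2-SVP raises the barrier, counted from the reactant at its lowest located minimum, by 6.5 kcal/mol.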